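Bonds to make and break in this step, read off the drawing: `CC(=O)[N-:7][N+:8](C)=[CH2:2].C[CH:9]=[CH2:3]>>CC(=O)[N:7]1[N:8](C)[CH2:2][C@@H:9](C)[CH2:3]1`.

The step drawn here, read from left to right, is a 1,3-dipolar cycloaddition of an azomethine imine to an alkene.

C2-C9 forms, between the methylene carbon of the dipole and the alkene carbon that bears the methyl group. N7-C3 forms, between the acetyl-bearing nitrogen of the dipole and the methylene end of the alkene. C2-N8 drops to a single bond, and C9-C3 drops to a single bond. On the left side stand two molecules. The dipole `[CH2:2]=[N+:8](C)[N-:7]C(C)=O` is open-chain: N8 is double-bonded to C2, carries a methyl group and has the formal positive charge, while N7, bonded to N8, has the formal negative charge. The alkene `[CH2:3]=[CH:9]C` is propene, with one hydrogen on C9 and two on C3. On the right side stands one neutral molecule, `CC(=O)[N:7]1[CH2:3][C@H:9](C)[CH2:2][N:8]1C`, a saturated five-membered ring with two neighbouring nitrogens, one acetylated and one methylated, and a methyl group on a ring carbon. Its ring runs N7, N8, C2, C9, C3 and back to N7. C2 and C3 are ring methylene carbons. C9 is the one stereocentre, drawn with a defined configuration, and carries the methyl group and a hydrogen.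

One set of geometries, optimised at B3LYP-D3(BJ)/def2-SVP, serves both levels; the energies are electronic, in the gas phase; reaction energies are differences between the separate, relaxed molecules of the two sides. For this step the calculation gives a reaction energy of -47.2 kcal/mol at B3LYP-D3(BJ)/def2-SVP and of -39.3 kcal/mol at B3LYP-D3(BJ)/def2-TZVP: the reaction energy shifts by +7.9 kcal/mol. For this class (238 counted steps), shifts run from +8.0 kcal/mol to +10.1 kcal/mol in eight cases of ten, with a median of +8.8 kcal/mol; among those counted, this step lies under that span. For a further step in this class, add 8.8 kcal/mol to its reaction energy at B3LYP-D3(BJ)/def2-SVP to estimate the one at B3LYP-D3(BJ)/def2-TZVP, usually to within 1.3 kcal/mol, as far as that span reaches from the median; what the margin covers is the shift's spread among the counted steps, not the error of either level. On this step: -47.2 kcal/mol plus 8.8 kcal/mol gives -38.4 kcal/mol; at B3LYP-D3(BJ)/def2-TZVP the calculation gives -39.3 kcal/mol, a gap of 0.9 kcal/mol, inside the margin; since the margin is the span's longer side, a step beyond the end nearer the median can still lie inside it.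

How often such an estimate holds was counted on some computed cases of the class; for further cases it may hold less often.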